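`C/[CH:5]=[CH:2]/[CH2:4][B-:9](F)(F)[N+:7](C1CC1)=[CH2:3]>>C[C@H:5]([CH2:3][N:7](C1CC1)[B:9](F)F)[CH:2]=[CH2:4]` is the cyclopropyl member, `CC(=O)OC[N+:7](=[CH2:3])[B-:9](F)(F)[CH2:4]/[CH:2]=[CH:5]/C>>CC(=O)OC[N:7]([CH2:3][C@H:5](C)[CH:2]=[CH2:4])[B:9](F)F` the acetoxymethyl member.

The two reactions drawn here belong to one class: read from left to right, each is a transfer of the allyl group from boron to the imine carbon within the adduct of an allylborane with an imine, over a ring of six, giving an aminoborane.

Same in both, the cyclopropyl member and the acetoxymethyl member: everything except one group on N7. Each reactant has a four-carbon chain on boron, starting at C4, which is bonded to B9. Then comes C2, double-bonded to C5, and C5 carries a methyl group. B9 also holds two fluorines and N7, and N7 is double-bonded to the methylene carbon C3. As drawn, N7 has the formal plus charge and B9 the formal minus charge.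

Bonds, for both reactions: C5-C3 forms and C4-B9 breaks. C2-C4 rises to a double bond. C5-C2 drops to a single bond, and so does N7-C3.

The changed group is the third substituent on N7. In the cyclopropyl member it is a three-membered carbon ring, attached through one ring carbon. In the acetoxymethyl member it is a methylene carbon carrying the oxygen of an acetate ester. N7 is an end of neither C5-C3 nor C4-B9, but it is bonded directly to C3 and to B9, so the group stands next to an atom of each of those two bonds.

Each product is an aminoborane: N7 carries B9 with its two fluorines, C3 and the group, all by single bonds. C3 is bonded to C5, which holds the methyl group and C2, and C2 is double-bonded to the end carbon C4.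

Gaps of 1.0 kcal/mol or less are left uncalled; the two barriers have the same kind of zero: the reactant at its lowest located minimum; all barriers here are electronic energies from one level, B3LYP-D3(BJ)/def2-SVP; both media use one set of geometries, optimised in the gas phase.

The barriers in the gas phase are 11.8 kcal/mol for the cyclopropyl member and 10.4 kcal/mol for the acetoxymethyl member; between the two lies a gap of 1.4 kcal/mol, the acetoxymethyl member being the lower.

The cyclopropyl member comes to a barrier of 14.6 kcal/mol in a conductor-like polarizable continuum model of acetonitrile, the acetoxymethyl member to one of 13.3 kcal/mol: the acetoxymethyl member has the lower barrier, by 1.3 kcal/mol.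

The cyclopropyl member's barrier moves by +2.8 kcal/mol from the gas phase to the conductor-like model of acetonitrile, the acetoxymethyl member's by +2.9 kcal/mol; taken as the acetoxymethyl member's barrier less the cyclopropyl member's, the gap is -1.4 kcal/mol in the gas phase and -1.3 kcal/mol in the conductor-like model of acetonitrile, a move of 0.1 kcal/mol.

Across 213 counted pairs of 158 reactions in this class, the median size of a barrier's move is 2.0 kcal/mol, that of a gap's move 0.5 kcal/mol; 1.0 kcal/mol or less is the move of eight gaps in ten; 136 of the pairs have a gap that is called in the gas phase: in the conductor-like model of acetonitrile the order is kept in 119 of these, turned round in none and too close to call in 17; this pair is one of those counted.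

Turning to a further pair of the class, the gap in the conductor-like model of acetonitrile is usually found within 1.0 kcal/mol of the gap in the gas phase; the barriers themselves move at least twice as far: 2.0 kcal/mol in the median against 0.5 kcal/mol; the 1.0 kcal/mol comes from the spread of the gaps' moves and says nothing of the error of the continuum model.

This pair's gap moves by 0.1 kcal/mol, within the allowance of 1.0 kcal/mol; the acetoxymethyl member has the lower barrier in the gas phase and in the conductor-like model of acetonitrile alike: the order holds.

How often such an estimate holds was counted on some computed cases of the class; for further cases it may hold less often.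

Each member's transition state is a boat; the chair paths are not compared here.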